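Look at what hangs on the reacting carbons in `C/[C:6]([CH:2]=[CH2:3])=[CH:5]\COC/[CH:9]=[CH:4]/F>>C[C:6]1=[CH:2][CH2:3][C@H:4](F)[C@H:9]2COC[C@H:5]12`. C4 carries a fluorine, and its neighbour C9 carries a methylene that leads through the ether oxygen and a second methylene to C5. C6 carries a methyl group and stands between C5 and C2, and C2 ends in the terminal methylene C3. Bonds C3-C4 and C5-C9 form in the same step. C2-C6 rises to a double bond, while C3-C2, C6-C5 and C4-C9 each drop to a single bond. The product has a six-membered carbon ring fused to a five-membered ring holding the oxygen. The step drawn here, read from left to right, is an intramolecular Diels-Alder reaction. The transition state in question has the trans shape, so the ring fusion is trans.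

The forecaster reasoned that the fluorine on C4 would be only a mild perturbation, and that a carbonyl would do more to lower the alkene's energy. The tether was thought to hold the partners together and ease the cost. The forecaster argued that the short link would be tight, and that the trans arrangement would pull on it. The methyl group on C6 should add little. The barrier was expected to sit somewhat above that of a relaxed case between separate molecules with a good partner. The forecaster reasoned that two new single bonds in place of two pi bonds would make the step strongly exothermic. It reasoned that the fused rings and the trans fusion would cost part of that gain, and that the fluorine's stabilisation of the alkene would be lost.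

Energies are given in electronic energy at ωB97M-V/def2-TZVP//B3LYP-D3(BJ)/def2-SVP in the gas phase and a barrier is counted from the reactant at its lowest located minimum, unless something else is named. The calculation gives the step a 30.9 kcal/mol barrier above the reactant at its lowest located minimum, in electronic energy at ωB97M-V/def2-TZVP//B3LYP-D3(BJ)/def2-SVP in the gas phase. On the height of the climb, the blind forecast of 28.0 kcal/mol for the barrier in electronic energy above the reactant at its lowest located minimum at ωB97M-V/def2-TZVP//B3LYP-D3(BJ)/def2-SVP in the gas phase proved 2.9 kcal/mol too low.

The same saddle point carries other figures. Zero-point energy brings us to a 30.8 kcal/mol barrier above the reactant at its lowest located minimum, in electronic energy with zero-point energy at ωB97M-V/def2-TZVP//B3LYP-D3(BJ)/def2-SVP in the gas phase. Next comes a 29.8 kcal/mol barrier above the reactant at its lowest located minimum, in enthalpy at ωB97M-V/def2-TZVP//B3LYP-D3(BJ)/def2-SVP in the gas phase. Free energy then gives a 33.3 kcal/mol barrier above the reactant at its lowest located minimum, in free energy (harmonic, 1 atm) at ωB97M-V/def2-TZVP//B3LYP-D3(BJ)/def2-SVP in the gas phase. The treatment of the low modes gives a 32.3 kcal/mol barrier above the reactant at its lowest located minimum, in free energy (low modes after Grimme, 1 atm) at ωB97M-V/def2-TZVP//B3LYP-D3(BJ)/def2-SVP in the gas phase. The standard state of a free energy fixes the concentration or pressure at which each species is counted. With that choice changed, the harmonic treatment gives a 33.3 kcal/mol barrier above the reactant at its lowest located minimum, in free energy (harmonic, 1 M) at ωB97M-V/def2-TZVP//B3LYP-D3(BJ)/def2-SVP in the gas phase. The Grimme treatment gives a 32.3 kcal/mol barrier above the reactant at its lowest located minimum, in free energy (low modes after Grimme, 1 M) at ωB97M-V/def2-TZVP//B3LYP-D3(BJ)/def2-SVP in the gas phase.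

Now the level of theory. One set of structures, the saddle point and the minima on both sides as optimised at B3LYP-D3(BJ)/def2-SVP, gives a barrier in electronic energy above the reactant at its lowest located minimum in the gas phase of 26.2 kcal/mol at B3LYP-D3(BJ)/def2-SVP, 30.8 kcal/mol at M06-2X/def2-TZVP, 32.5 kcal/mol at ωB97X-D/def2-TZVP and 30.9 kcal/mol at ωB97M-V/def2-TZVP. Against the geometry's own level, in electronic energy in the gas phase, the change from B3LYP-D3(BJ)/def2-SVP to M06-2X/def2-TZVP//B3LYP-D3(BJ)/def2-SVP raises the barrier, counted from the reactant at its lowest located minimum, by 4.6 kcal/mol. Likewise, in electronic energy in the gas phase, the change from B3LYP-D3(BJ)/def2-SVP to ωB97X-D/def2-TZVP//B3LYP-D3(BJ)/def2-SVP raises the barrier, counted from the reactant at its lowest located minimum, by 6.3 kcal/mol. With acetonitrile, at B3LYP-D3(BJ)/def2-SVP, in electronic energy, a conductor-like polarizable continuum model of acetonitrile in place of the gas phase moves the barrier, counted from the reactant at its lowest located minimum, by 0.5 kcal/mol: the two values count as about the same, and at B3LYP-D3(BJ)/def2-SVP, in electronic energy, the SMD (solvation model based on density) continuum model of acetonitrile in place of the gas phase moves the barrier, counted from the reactant at its lowest located minimum, by 1.0 kcal/mol: the two values count as about the same. With toluene, at B3LYP-D3(BJ)/def2-SVP, in electronic energy, a conductor-like polarizable continuum model of toluene in place of the gas phase moves the barrier, counted from the reactant at its lowest located minimum, by 0.3 kcal/mol: the two values count as about the same, and at B3LYP-D3(BJ)/def2-SVP, in electronic energy, the SMD (solvation model based on density) continuum model of toluene in place of the gas phase moves the barrier, counted from the reactant at its lowest located minimum, by 0.4 kcal/mol: the two values count as about the same.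

The step ends with a reaction energy that comes to -39.9 kcal/mol between the reactant and the product, each at its lowest located minimum, in electronic energy at ωB97M-V/def2-TZVP//B3LYP-D3(BJ)/def2-SVP in the gas phase. The blind forecast of -36.0 kcal/mol for the reaction energy in electronic energy between the reactant and the product, each at its lowest located minimum at ωB97M-V/def2-TZVP//B3LYP-D3(BJ)/def2-SVP in the gas phase proved 3.9 kcal/mol too high. The path shows a reaction energy that comes to -42.7 kcal/mol between the minima at the two ends of the path, in electronic energy at ωB97M-V/def2-TZVP//B3LYP-D3(BJ)/def2-SVP in the gas phase. The geometry level gives a reaction energy that comes to -39.9 kcal/mol between the minima at the two ends of the path, in electronic energy at B3LYP-D3(BJ)/def2-SVP in the gas phase.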